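Bonds to make and break, by atom label, start from this drawing: `C[NH:4][NH:2][CH2:1][CH2:5]C>>C/[N:4]=[NH+:2]\[CH2-:1].C[CH3:5]`. The class of this step gathers steps that start from one molecule, drawn from a public data set and recomputed at one level, in each of which, as here, a carbon-hydrogen bond forms, a carbon-carbon bond breaks, a hydrogen-nitrogen bond breaks and a nitrogen-nitrogen single bond becomes a double bond. In the steps of one class the same bonds change and the same ones share an atom; the members have at most 10 non-hydrogen atoms.

C5-H4 forms, C1-C5 and N4-H4 break, and N2-N4 rises to a double bond. The one molecule on the left, `C[CH2:5][CH2:1][NH:2][NH:4]C`, is a hydrazine with a substituent on each nitrogen. N4 bears a methyl group and H4. N2 bears a hydrogen of its own and a propyl chain, bound through C1. Along that chain, C1 and C5 are methylene carbons, and C5 carries the terminal methyl group. H4 starts on nitrogen and ends on carbon: it passes from N4 to C5, the carbon one atom beyond C1. At the saddle point, N4, N2, C1, C5 and H4 form a ring of five atoms. Breaking the chain between the two methylene carbons turns one molecule into two. `C[CH3:5]` is ethane, where C5 and its methyl group are capped by H4. `[CH2-:1]/[NH+:2]=[N:4]\C` is the other product: new in it are the double bond between the two nitrogens, a formal positive charge on N2, which bears its hydrogen, and a formal negative charge on C1, a methylene end. N4 now bears the methyl group alone.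

One level throughout, B3LYP-D3(BJ)/def2-SVP, gas phase, geometries and harmonic frequencies included; in this class one molecule passes through the saddle point; each barrier is taken from the minimum at the reactant end of the path. Vibrations keep half a quantum each even at absolute zero: the zero-point energy; its change on the way to the saddle point goes into the barrier. This step has an electronic barrier of 73.1 kcal/mol; with zero-point energy it stands at 67.8 kcal/mol: a correction of -5.3 kcal/mol. The class is counted over 51 steps: their median correction is -5.3 kcal/mol, and four in five of them fall between -6.0 kcal/mol and -4.7 kcal/mol; the step told here lies inside that range. Taking 5.3 kcal/mol off the electronic barrier of each of these steps gave the one with zero-point energy to within 0.7 kcal/mol in at least four cases in five: the margin to keep. On this step the rule predicts 67.8 kcal/mol, the calculation finds 67.8 kcal/mol, 0.0 kcal/mol away, inside the margin.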